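Which groups sit on or next to the reacting atoms? The step as drawn is `C[C:7](=[CH2:8])[C:1](F)=[CH2:2].C1CC1[CH:5]=[O:9]>>C[C:7]1=[C:1](F)[CH2:2][O:9][C@H:5](C2CC2)[CH2:8]1`. The step drawn here, read from left to right, is a hetero-Diels-Alder reaction of a diene with a heterodienophile.

What does the diene carry? In `[CH2:8]=[C:7](C)[C:1](=[CH2:2])F` the four-carbon chain runs C8, C7, C1, C2, with one double bond between C7 and C8, another between C1 and C2, and a single bond joining C7 to C1. Both chain ends, C8 and C2, are unsubstituted methylene groups. A methyl group sits on C7 and a fluorine atom on C1, so the methyl group stands next to C8 and the fluorine atom next to C2.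

And the other molecule? `[O:9]=[CH:5]C1CC1` is an aldehyde. Its carbonyl carbon C5 bears one hydrogen and a cyclopropyl group, a three-membered carbon ring attached directly to C5. O9 is bonded to C5 alone, through a double bond.

Which bonds change? Two bonds form, both between the molecules: C8-C5 joins one methylene end to the carbonyl carbon, and C2-O9 joins the other methylene end to the carbonyl oxygen. C8-C7 drops to a single bond, C1-C2 drops to a single bond, and C5-O9 drops to a single bond, while C7-C1 rises to a double bond. The bonds to the methyl group, the fluorine atom and the cyclopropyl group stay off this list. At the saddle point the reacting atoms form a ring of six atoms, and its shape is exo.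

What is new in the product? `C[C:7]1=[C:1](F)[CH2:2][O:9][C@H:5](C2CC2)[CH2:8]1` holds a six-membered ring of five carbons and one oxygen. Its double bond, C7-C1, carries the methyl group and the fluorine atom. O9 now links C2 and C5, and C5 is a stereocentre bearing hydrogen and the cyclopropyl group.

Counted from the separated molecules: electronic energies, gas phase, geometries from B3LYP-D3(BJ)/def2-SVP throughout. This step's barrier is 33.6 kcal/mol at B3LYP/def2-SVP and 26.9 kcal/mol at B3LYP-D3(BJ)/def2-SVP: it moves by -6.7 kcal/mol. Among the 638 steps of its class computed alike the median move is -7.2 kcal/mol; between -8.9 kcal/mol and -6.0 kcal/mol lie eight of ten: this step lies inside that span. Add the class's median to a barrier at B3LYP/def2-SVP: in eight of ten or more of these steps the sum lay within 1.7 kcal/mol of the barrier at B3LYP-D3(BJ)/def2-SVP; on a next step of the class allow for as much. For this step too the sum came within the allowance: 26.4 kcal/mol, 0.5 kcal/mol from its barrier at B3LYP-D3(BJ)/def2-SVP.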